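What exactly sits on the reacting atoms? Start with the drawing: `[O:7]=[C:5]1[CH2:1][C@H:4]2[O:6][C@@H:3]12>>[O:6]=[CH:3][CH:4]=[CH2:1].[O+:7]#[C-:5]`. In the reactant, C1, C3, C4 and C5 make a four-membered carbon ring. C5 carries the carbonyl oxygen O7, and the methylene group C1 stands next to it. O6 bridges C3 and C4, closing a three-membered ring. Three bonds have to break: C5-C1, C5-C3 and C4-O6. C5 leaves with O7 as carbon monoxide. C1-C4 rises to a double bond, O6-C3 rises to a double bond, and C5-O7 rises to a triple bond. At the saddle point, five of the six labelled atoms form a ring, and a bond that changes lies outside it.

What has to be known before a barrier means anything? Its level, to begin with. The saddle point and the minima on both sides were optimised at B3LYP-D3(BJ)/def2-SVP in the gas phase, and every other level here is a single point on those geometries. Two questions stay open. How high is the barrier at the geometry's own level? And what do the single points give for this same saddle point?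

Unless something else is named, an energy here is an electronic energy at B3LYP-D3(BJ)/def2-SVP in the gas phase, and a barrier is counted from the minimum at the reactant end of the path. The calculation gives a barrier in electronic energy above the minimum at the reactant end of the path at B3LYP-D3(BJ)/def2-SVP in the gas phase that comes to 55.5 kcal/mol. The first single point, with the dispersion term taken out, has a barrier in electronic energy above the minimum at the reactant end of the path at B3LYP/def2-SVP//B3LYP-D3(BJ)/def2-SVP in the gas phase that comes to 55.9 kcal/mol. A second single point, with its own functional and basis set, arrives at a barrier in electronic energy above the minimum at the reactant end of the path at ωB97M-V/def2-TZVP//B3LYP-D3(BJ)/def2-SVP in the gas phase that comes to 60.2 kcal/mol.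

What about the two ends of the path? The geometry's own level has a reaction energy of -23.0 kcal/mol in electronic energy between the minima at the two ends of the path at B3LYP-D3(BJ)/def2-SVP in the gas phase. The first single point comes to a reaction energy of -23.4 kcal/mol in electronic energy between the minima at the two ends of the path at B3LYP/def2-SVP//B3LYP-D3(BJ)/def2-SVP in the gas phase. The second stands at a reaction energy of -23.0 kcal/mol in electronic energy between the minima at the two ends of the path at ωB97M-V/def2-TZVP//B3LYP-D3(BJ)/def2-SVP in the gas phase.

How large is each shift in the barrier, then, against the geometry's own level? At B3LYP-D3(BJ)/def2-SVP, in electronic energy, the D3(BJ) dispersion term moves the barrier, counted from the minimum at the reactant end of the path, by 0.4 kcal/mol, which counts as about the same. For the second single point, in electronic energy in the gas phase, the change from B3LYP-D3(BJ)/def2-SVP to ωB97M-V/def2-TZVP//B3LYP-D3(BJ)/def2-SVP raises the barrier, counted from the minimum at the reactant end of the path, by 4.6 kcal/mol.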